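The bonds to break and make can be read straight off the labelled reaction `N#CC[C:7]1=[CH:6][CH2:9][C:2](=O)[O:3][C@@H:4]1c1ccccc1>>N#CC/[C:7]([CH:6]=[CH2:9])=[CH:4]/c1ccccc1.O=[C:2]=[O:3]`. Two single bonds of the ring break, C9-C2 and C4-O3, and no new bond forms between atoms that were apart. The rest is a reshuffle of bond order among atoms that are already joined.

Walk round the starting material, `N#CC[C:7]1=[CH:6][CH2:9][C:2](=O)[O:3][C@@H:4]1c1ccccc1`, a six-membered cyclic ester. C2 is the carbonyl carbon and O3 is the ester oxygen in the ring. C4 carries a hydrogen and the phenyl group, and it is the stereocentre as drawn. C7 carries the cyanomethyl side chain, C6 carries one hydrogen, and C9 is the methylene that closes the ring back to C2. The ring double bond runs between C7 and C6.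

Now push the arrows round those six ring atoms, in pairs. C9-C2 breaks and C9-C6 rises to a double bond. C6-C7 drops to a single bond and C7-C4 rises to a double bond. C4-O3 breaks and O3-C2 rises to a double bond.

What leaves is carbon dioxide, `O=[C:2]=[O:3]`, made of C2, its carbonyl oxygen and O3. What stays is the diene `N#CC/[C:7]([CH:6]=[CH2:9])=[CH:4]/c1ccccc1`, a chain of C9, C6, C7 and C4 with a methylene end at C9 and the phenyl group on C4. The stereocentre is gone, and C4 is now an alkene carbon. No bond of the cyano group or the phenyl ring stands among those that change. One molecule goes in; two come out.

Energies are electronic, at B3LYP-D3(BJ)/def2-SVP; the barrier is counted from the minimum at the reactant end of the path; each number in a solvent rests on single points at the gas-phase geometries and is set against the gas phase; 0.5 kcal/mol or less counts as about the same.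

For this step the calculation gives a barrier of 41.0 kcal/mol in the gas phase.

The conductor-like model lowers the barrier by 2.5 kcal/mol in acetonitrile and lowers it by 1.1 kcal/mol in toluene.

SMD lowers the barrier by 1.8 kcal/mol in acetonitrile and lowers it by 0.6 kcal/mol in toluene.

Between the conductor-like model and SMD the barrier differs most for acetonitrile: by 0.7 kcal/mol, SMD's being the higher.

By charge is meant the IAO charge.

The labelled atoms are the six atoms of the ring as drawn, the carbonyl carbon C2, the ring oxygen O3 and the carbons C4, C7, C6 and C9: C9-C2 and C4-O3 break, C9-C6, C7-C4 and O3-C2 rise to double bonds, and C6-C7 drops to a single bond.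

At the transition state the labelled atoms bear about as much charge, signs aside, as at the reactant end of the path.

Of every 100 steps computed alike whose labelled atoms bear about as much charge, signs aside, at the transition state, acetonitrile in the conductor-like model lowers the barrier in 46, leaves it about the same in 36 and raises it in 18: this step is one of the 46 with the lower barrier; in SMD acetonitrile lowers this step's barrier. This step's gas-phase barrier is better taken from ωB97M-V/def2-TZVP, which on the same geometries gives 49.0 kcal/mol.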